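In `[H]/[O+:4]=[C-:9]/[C:6]1(C)C(=O)C[CH2:1]1>>C[C:6]1=[C:9]([OH:4])[CH2:1]CC1=O` the bond to make is C1-C9 and the bond to break is C1-C6. A carbon-carbon bond forms, a carbon-carbon bond breaks, a carbon-carbon single bond becomes a double bond and a carbon-oxygen double bond becomes a single bond: this pattern the step shares with the other members of its class, steps that start from one molecule, all from a public data set, all recomputed alike. For the class it counts which bonds change and which of them share an atom, nothing else in the molecule; no member has more than 10 non-hydrogen atoms.

The starting material is a cyclobutanone. Its four-membered ring holds C6, the ketone carbon, an unlabelled methylene and the methylene C1, and the ketone carbon lies between C6 and that unlabelled methylene. C6 is a quaternary ring carbon: it carries a methyl group, the ketone carbon, C1 and a side carbon, C9. That side carbon has two neighbours as drawn, C6 and O4, and no hydrogen of its own. It is drawn with a formal negative charge and a double bond to O4, and O4 carries a formal positive charge and one hydrogen. C1 changes partner, from C6 to the atom next door, C9. At the saddle point three of the four labelled atoms form a ring and the fourth lies outside it. The product is a cyclopentenone, with C9 now a member of a five-membered ring and the formal charges gone. C9-C6 rises to a double bond and C9-O4 drops to a single bond, which leaves a hydroxyl group on C9, and C9 also bears C1. C6 now bears the methyl group, the ketone carbon and the double bond to C9.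

The geometries come from B3LYP-D3(BJ)/def2-SVP; the barriers, electronic energies in the gas phase, count from the minimum at the reactant end of the path. Between M06-2X/def2-TZVP and ωB97M-V/def2-TZVP this step's barrier moves by +1.0 kcal/mol: from 14.8 kcal/mol to 15.8 kcal/mol. Eight of ten of the 62 steps of its class computed alike show a move between +1.2 kcal/mol and +3.1 kcal/mol, with a median of +1.8 kcal/mol: this step lies under the lower end of that span. What carries over to a next step computed alike is the barrier at M06-2X/def2-TZVP plus the class's median, with an allowance of 1.3 kcal/mol, as an estimate of the barrier at ωB97M-V/def2-TZVP: eight of ten or more of the counted steps lay inside. On this step itself the barrier at M06-2X/def2-TZVP lies 1.0 kcal/mol from the one at ωB97M-V/def2-TZVP; the median added brings it to 16.6 kcal/mol, 0.8 kcal/mol away: within the allowance; the allowance is the longer of the span's two sides from the median, so a step beyond the end nearer the median can still lie within the allowance. This step is one of the 62 steps counted.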